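Good morning, everyone; take up a pencil and follow the atoms with me. Here is today's step, as drawn: `F[CH2:7]/[CH:8]=[CH:3]\[CH:2]=[CH2:1]>>F/[CH:7]=[CH:8]/[CH:3]=[CH:2]\[CH3:1]`.

What do you find on the reacting atoms? Start at C7: it bears a fluorine atom, the hydrogen H7 and one further hydrogen, and it is joined to C8 by a single bond. Now look at the other end of the chain. C1 is a bare methylene end, with two hydrogens and no substituent, and it is double-bonded to C2. What stands between these two ends? C8, C3 and C2 stand there, each with one hydrogen and no other group. You have a open chain of five carbons, with double bonds at C8-C3 and C2-C1, linked through the single bond C3-C2. Fluorine is the one atom in the molecule that is neither carbon nor hydrogen.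

And the product? It is again an open chain of five carbons. The fluorine still sits on C7, which now has one hydrogen beside it, and C1 has become the carbon of a methyl group.

As drawn, from left to right, this step is a [1,5]-sigmatropic hydrogen shift.

Which bonds are made and which are broken? H7-C1 forms and H7-C7 breaks. Between which atoms does H7 travel, then? It goes from C7 to C1, from one end of the chain to the other. What happens to the carbons in between? C7-C8 rises to a double bond, and C3-C2 rises to a double bond. C8-C3 drops to a single bond, and C2-C1 drops to a single bond. You count two double bonds in the reactant and two in the product, each one position along the chain. Nothing leaves and nothing joins: reactant and product are isomers. The two carbons that trade H7 differ as drawn, with fluorine on C7 and hydrogens alone on C1.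

How high is the climb, then, and how far along its path does the saddle point lie?

Counted from the minimum at the reactant end of the path, the energies are electronic, at B3LYP-D3(BJ)/def2-SVP in the gas phase; how far a bond has come is measured by the share made of its change in Wiberg bond order from end to end of the path. The barrier comes to 29.1 kcal/mol, the reaction energy to -4.3 kcal/mol. The saddle point has H7-C1 at 1.43 Å (bond order 0.46) and H7-C7 at 1.43 Å (bond order 0.46). 49%: so far, on the mean, the two forming and breaking bonds have come at the saddle point; over 508 steps of the class, computed alike, the median is 49%, and the middle eight tenths run from 47% to 51%: this step lies inside that span. Halved at the median of their reaction energies, -3.4 kcal/mol, these steps show a median of 49% at the saddle points of the half with the lower reaction energies and of 50% in the other half: within a point of each other: in this class the two halves do not part; this step is of the half with the lower reaction energies. Three classes, computed alike and ordered by their median reaction energies, each with that median and, behind it, the median of how far the bonds have come at its saddle points: 274 steps of the kind a retro-Diels-Alder loss of dinitrogen from a 3,6-dihydropyridazine to a diene: -31.5 kcal/mol, 38%; 209 steps of the kind a four-electron ring opening of a 2H-oxete: -27.6 kcal/mol, 48%; this step's own class, 508 steps: -3.4 kcal/mol, 49%. A next step of this step's class has 2 points to allow for around the class's median: eight of ten or more of its steps keep within that.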